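`CC(=O)OC[C:1]1=[CH:6][C@H:5](C)[S:9](=O)(=O)[CH2:8]1>>CC(=O)OC[C:1](/[CH:6]=[CH:5]/C)=[CH2:8].O=[S:9]=O`

`C[C@H:5]1[CH:6]=[C:1](C2CCCC2)[CH2:8][S:9]1(=O)=O>>C/[CH:5]=[CH:6]/[C:1](C1CCCC1)=[CH2:8].O=[S:9]=O`

One class holds both reactions shown: taken from left to right as drawn, either one is a cheletropic loss of sulfur dioxide from a 3-sulfolene to a diene.

The two structures differ in one group: the acetoxymethyl member carries an acetoxymethyl group where the cyclopentyl member carries a cyclopentyl ring. On the left-hand side of each reaction stands a single molecule, a five-membered ring of one sulfur and four carbons, with two oxygens on the sulfur and a methyl group on one ring carbon. On the right-hand side stand two molecules: an open-chain diene and sulfur dioxide. In both members, C5-S9 breaks and C8-S9 breaks, so S9 stands on the right-hand side with its two oxygens alone, and the ring is gone. C5-C6 rises to a double bond, C1-C8 rises to a double bond, and C6-C1 drops to a single bond. The carbon chain of the diene is C8, C1, C6, C5, with the methyl group on C5 and the C5-C6 double bond drawn trans. The changed group sits on C1 on both sides of each reaction, and C1 is itself an atom whose bonds change, as one end of C1-C8 and of C6-C1. On the left-hand side, C1 is next to C8, which loses its bond to S9. On the right-hand side, C1 is the inner diene carbon beside the methylene end C8.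

Which member has the lower, that is the more negative, reaction energy is said only for differences above 1.0 kcal/mol; gas phase and electronic energy are common to the four reaction energies; a reaction energy is, for both members, the difference between the separate, relaxed molecules of the two sides, left-hand side subtracted from right-hand side; reactants and products keep the structures optimised at B3LYP-D3(BJ)/def2-SVP, at whichever level their energy is computed.

The acetoxymethyl member's reaction energy at B3LYP/def2-SVP amounts to 1.0 kcal/mol, the cyclopentyl member's to 2.8 kcal/mol; the two differ by 1.8 kcal/mol, with the acetoxymethyl member the lower.

At B3LYP-D3(BJ)/def2-SVP the acetoxymethyl member shows a reaction energy of 8.8 kcal/mol, the cyclopentyl member one of 10.8 kcal/mol, so that the acetoxymethyl member lies 2.0 kcal/mol lower.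

Run the cyclopentyl member's reaction forwards and the acetoxymethyl member's backwards, on paper: the energy of that exchange is the cyclopentyl member's reaction energy less the acetoxymethyl member's.

The acetoxymethyl member's reaction energy shifts by +7.8 kcal/mol between B3LYP/def2-SVP and B3LYP-D3(BJ)/def2-SVP; the cyclopentyl member's shifts by +8.0 kcal/mol; the difference reads +1.8 kcal/mol at B3LYP/def2-SVP and +2.0 kcal/mol at B3LYP-D3(BJ)/def2-SVP and so changes by 0.2 kcal/mol.

For 397 pairs from 293 reactions of the class, by size, reaction energies shift by 7.8 kcal/mol in the median and differences change by 0.3 kcal/mol; eight in ten differences change by no more than 0.9 kcal/mol; of 300 pairs with a lower member at B3LYP/def2-SVP, that member is still the lower at B3LYP-D3(BJ)/def2-SVP in 284, the other one in none, and the call is too close in 16; that count includes this pair.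

Looking ahead to the next pair of this class, no correction is applied: the difference at B3LYP/def2-SVP is taken over at B3LYP-D3(BJ)/def2-SVP, and eight times out of ten that misses by 0.9 kcal/mol or less; the lower member stays the lower in 284 of 300 pairs that can be ranked; for a single reaction energy the median shift is 7.8 kcal/mol, two times the difference's 0.3 kcal/mol or more; the counts compare one setting with the other and give no verdict on either level.

Carried over unchanged, this pair's difference would be off by 0.2 kcal/mol, within the 0.9 kcal/mol allowed; at B3LYP/def2-SVP as at B3LYP-D3(BJ)/def2-SVP, the lower reaction energy belongs to the acetoxymethyl member.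

How often such an estimate holds was counted on some computed cases of the class; for further cases it may hold less often.

The reaction energies are better taken from ωB97M-V/def2-TZVP, which on the same geometries gives +17.7 kcal/mol for the acetoxymethyl member and +19.6 kcal/mol for the cyclopentyl member.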